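Let us put the reaction on the board: `COC(=O)C[C:9]1=[C:2](C)[CH2:1]O[CH2:3]1>>COC(=O)C[c:9]1[c:2](C)[cH:1]o[cH:3]1.[H][H]`. Two bonds have to break, H1-C1 and C3-H3, and one has to form, H1-H3. In the ring, the oxygen links C1 and C3, C2 carries the methyl group, and C9 carries the side chain with the ester group. The left side has its double bond between C2 and C9. On the right side, C2-C9 drops to a single bond, C1-C2 rises to a double bond, and C9-C3 rises to a double bond. As drawn, from left to right, this step is a loss of dihydrogen from a five-membered ring (a 1,4-elimination across the ring).

Now, what do we mean when we say the barrier of this step? How high is the saddle point on the way to H1-H3? Does one saddle point give us one number, or several, once we pick a kind of energy?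

We need a convention before we write anything down: energies are given in electronic energy at ωB97M-V/def2-TZVP//B3LYP-D3(BJ)/def2-SVP in the gas phase, unless something else is named, and a barrier is counted from the reactant at its lowest located minimum. For this step, the calculation finds a 55.0 kcal/mol barrier in electronic energy above the reactant at its lowest located minimum at ωB97M-V/def2-TZVP//B3LYP-D3(BJ)/def2-SVP in the gas phase.

Let us walk through the kinds of energy one at a time, beginning from that bare electronic energy. Zero-point energy comes in next, and we write a 50.5 kcal/mol barrier in electronic energy with zero-point energy above the reactant at its lowest located minimum at ωB97M-V/def2-TZVP//B3LYP-D3(BJ)/def2-SVP in the gas phase. Enthalpy is the following column on our board, with a 50.0 kcal/mol barrier in enthalpy above the reactant at its lowest located minimum at ωB97M-V/def2-TZVP//B3LYP-D3(BJ)/def2-SVP in the gas phase.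

The free energy of activation is the difference in Gibbs free energy between the saddle point and the reactant, the quantity that enters the rate constant of transition state theory. Harmonic vibrations give us a 51.2 kcal/mol barrier in free energy (harmonic, 1 atm) above the reactant at its lowest located minimum at ωB97M-V/def2-TZVP//B3LYP-D3(BJ)/def2-SVP in the gas phase. With the low modes after Grimme, we write down a 51.1 kcal/mol barrier in free energy (low modes after Grimme, 1 atm) above the reactant at its lowest located minimum at ωB97M-V/def2-TZVP//B3LYP-D3(BJ)/def2-SVP in the gas phase.

That leaves the standard state. The harmonic treatment comes to a 51.2 kcal/mol barrier in free energy (harmonic, 1 M) above the reactant at its lowest located minimum at ωB97M-V/def2-TZVP//B3LYP-D3(BJ)/def2-SVP in the gas phase. The low modes after Grimme bring us to a 51.1 kcal/mol barrier in free energy (low modes after Grimme, 1 M) above the reactant at its lowest located minimum at ωB97M-V/def2-TZVP//B3LYP-D3(BJ)/def2-SVP in the gas phase.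

Where does the step lead? The step has a reaction energy of 14.6 kcal/mol in electronic energy between the minima at the two ends of the path at ωB97M-V/def2-TZVP//B3LYP-D3(BJ)/def2-SVP in the gas phase. The path also has a reaction energy of 12.9 kcal/mol in electronic energy between the minima at the two ends of the path at B3LYP-D3(BJ)/def2-SVP in the gas phase.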